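The reaction as drawn is `OC[C@@H:8](O)[C:5]#[N:9]>>OC[C@@H:8](O)[N+:9]#[C-:5]`, and the groups on the reacting atoms can be read straight from it: C8 carries a hydroxyl group, a hydrogen, a hydroxymethyl group and the cyano group, which is bonded through its carbon, C5. The bonds that change in this step: a carbon-nitrogen bond forms and a carbon-carbon bond breaks; the members of its class, steps that start from one molecule, drawn from two public data sets and recomputed here, share this pattern. The sorting looks at the changing bonds and at which of them share an atom, at nothing beyond in the molecule; the members hold up to 10 non-hydrogen atoms.

The reactant is a neutral nitrile built on a chain of three carbons, with C8 as its one stereocentre. Inside the cyano group, C5 and N9 are joined by a triple bond; C5 has C8 as its other neighbour, and N9 is the free end of the chain. The step starts from this one molecule and takes in no partner. C8-C5 breaks and C8-N9 forms, and the two atoms of the cyano group trade places at C8: the atom that was the free end becomes the point of attachment. The product is an isocyanide and an isomer of the reactant. What is new in it is the bond from C8 to N9: N9 is now bonded to both C8 and C5 and bears a formal plus charge, while C5 is a terminal carbon bonded to N9 alone and bears a formal minus charge.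

Electronic energies in the gas phase, barriers from the minimum at the reactant end of the path; both levels on geometries from B3LYP-D3(BJ)/def2-SVP. 52.3 kcal/mol at M06-2X/def2-TZVP, 50.9 kcal/mol at ωB97M-V/def2-TZVP: this step's barrier moves by -1.4 kcal/mol between the two. Over 297 steps of the class, computed alike, that change has a median of -0.6 kcal/mol; its middle eight tenths run from -1.4 kcal/mol to +2.3 kcal/mol: this step lies at the lower edge of that span. The class's median move, -0.6 kcal/mol, is smaller than the allowance, so it is the allowance that counts; the barrier at ωB97M-V/def2-TZVP of a next step computed alike is estimated by its barrier at M06-2X/def2-TZVP with the class's median added, give or take 2.9 kcal/mol: the sum lay that near in eight of ten or more of the steps counted. This step's own barriers, 52.3 kcal/mol at M06-2X/def2-TZVP and 50.9 kcal/mol at ωB97M-V/def2-TZVP, differ by 1.4 kcal/mol; the sum with the median, 51.7 kcal/mol, is 0.8 kcal/mol off, within the allowance. This step is one of the 297 steps counted.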